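`C[C:8]1=[N+:7]([O-:3])CCC1.C/[CH:1]=[CH:4]/[N+](=O)[O-]`

Notes to self, this step only. What sits on the reacting atoms, as drawn. On the cyclic molecule C8 carries a methyl group and a double bond to N7; N7 has a positive formal charge and carries O3, which has a negative formal charge. The cyclic molecule has a five-membered ring. Three methylene groups link N7 back to C8. On the open-chain molecule C1 and C4 share a double bond, C1 carries a methyl group and C4 carries the nitro group.

The whole step as drawn is `C[C:8]1=[N+:7]([O-:3])CCC1.C/[CH:1]=[CH:4]/[N+](=O)[O-]>>C[C@@:8]12CCC[N:7]1[O:3][C@@H:1](C)[C@@H:4]2[N+](=O)[O-]`. The step drawn here, read from left to right, is a 1,3-dipolar cycloaddition of a nitrone to an alkene.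

Reading across the arrow, two bonds form, C8-C4 and O3-C1. C8-N7 drops to a single bond, and C4-C1 drops to a single bond. The product has two five-membered rings that share one bond. That shared bond is C8-N7. The methyl group stays on C8, the nitro group on C4 and the other methyl group on C1. O3 now links N7 to C1, and C4 is bonded to C8. The transition state on this path has the endo shape, with the nitro group as reference.

Open for now: where the transition state lies on the way, and how C8-C4 and O3-C1 divide up the change between them. For the numbers from here on, here the level is B3LYP-D3(BJ)/def2-SVP in the gas phase, energies are told in electronic energy and a barrier is measured from the complex of the two partners, save where something else is named. Likewise, the charges are IAO charges and the bond orders are of Wiberg's kind, in the IAO basis.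

Keep an eye on O3 and C1, and on C8 and C4. In the calculation, once 25% of the stretch of the path in which the bonds change lies behind, the electronic energy at B3LYP-D3(BJ)/def2-SVP in the gas phase has come to 7.0 kcal/mol above the complex of the two partners; C8-C4 measures 2.66 Å (bond order 0.08), O3-C1 measures 2.11 Å (0.24).

Where does the transition state lie? The transition state is reached at 54% of the stretch of the path in which the bonds change. How high is it? The climb comes out as a barrier of 12.9 kcal/mol at B3LYP-D3(BJ)/def2-SVP in the gas phase, in electronic energy, above the complex of the two partners. Beside it stands a barrier of 12.7 kcal/mol at ωB97M-V/def2-TZVP//B3LYP-D3(BJ)/def2-SVP in the gas phase, in electronic energy, above the complex of the two partners. How far have the bond changes come there? Judged by how far the bond changes have come at the transition state, 45% on average (under 40% early, over 60% late), the transition state is central; the per cent of the stretch says where it lies on the way, which is another measure. Which new bond has come further at that point? At the transition state, O3-C1 is further along than C8-C4.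

And do C8-C4 and O3-C1 change in step or one after the other? Along the path C8-C4 lags behind O3-C1. Where does each of them reach its midpoint? O3-C1 is half changed at 46% of the stretch of the path in which the bonds change, and C8-C4 is half changed at 70% of that stretch.

Now O3-C1 and C8-C4 once more. Along the computed path, once 99% of the stretch of the path in which the bonds change lies behind, the electronic energy at B3LYP-D3(BJ)/def2-SVP in the gas phase has come to 4.5 kcal/mol below the complex of the two partners; C8-C4 measures 1.70 Å (bond order 0.84), O3-C1 measures 1.47 Å (0.90). At 99% of that stretch the path is not yet at its end: the energy there lies 4.8 kcal/mol above the minimum at the product end of the path. The calculation finds a -9.3 kcal/mol reaction energy at B3LYP-D3(BJ)/def2-SVP in the gas phase, in electronic energy, between the minima at the two ends of the path. This step's reaction energy is better taken from ωB97M-V/def2-TZVP, which on the same geometries gives -18.5 kcal/mol.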